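`C=C(O)[CH:3]([CH:1]=O)[CH:9]=[C:6]=C`

Student: What happens in this rearrangement, and how high is its barrier from one level of theory to the next?

Tutor: Begin with the bonds. C6-C1 forms and C1-C3 breaks. In the reactant `C=C(O)[CH:3]([CH:1]=O)[CH:9]=[C:6]=C` the aldehyde carbon C1 is bonded to C3, the carbon that also carries the enol group and the allene. C9 is the allene carbon attached to C3, and C6 is the central carbon of the allene. The formyl group therefore leaves C3 and arrives at C6, passing over C9. Around that shift the drawn bonds rearrange. C3-C9 rises to a double bond. C6-C9 drops to a single bond. The other double bond of the allene stays where it is and becomes the methylene group on C6 in the product `C=C(O)/[CH:3]=[CH:9]/[C:6](=C)[CH:1]=O`, in which the aldehyde now sits on that same carbon.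

At the saddle point the reacting atoms C1, C3, C9 and C6 form a ring of four atoms. The saddle point and the minima on both sides of it were optimised at B3LYP-D3(BJ)/def2-SVP; every other level named below is a single point on those geometries.

Two things are open. How high is the climb to that four-membered arrangement? And what number does each level put on it?

A convention is needed before any energy: barriers are counted from the minimum at the reactant end of the path; unless something else is named they are given in electronic energy, in the gas phase, at B3LYP-D3(BJ)/def2-SVP.

For the climb, on the geometries optimised at B3LYP-D3(BJ)/def2-SVP, the saddle point's and those of the minima on both sides, the barrier in electronic energy above the minimum at the reactant end of the path in the gas phase comes to 51.2 kcal/mol at B3LYP-D3(BJ)/def2-SVP, 51.8 kcal/mol at B3LYP/def2-SVP, 52.6 kcal/mol at M06-2X/def2-TZVP and 55.0 kcal/mol at ωB97M-V/def2-TZVP.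

The reaction energy is a separate matter. The geometry's own level yields a reaction energy of -21.8 kcal/mol in electronic energy between the minima at the two ends of the path at B3LYP-D3(BJ)/def2-SVP in the gas phase. Leaving out the dispersion term, one obtains a reaction energy of -21.9 kcal/mol in electronic energy between the minima at the two ends of the path at B3LYP/def2-SVP//B3LYP-D3(BJ)/def2-SVP in the gas phase. Next in the series stands a reaction energy of -17.7 kcal/mol in electronic energy between the minima at the two ends of the path at M06-2X/def2-TZVP//B3LYP-D3(BJ)/def2-SVP in the gas phase. The remaining single point comes to a reaction energy of -17.3 kcal/mol in electronic energy between the minima at the two ends of the path at ωB97M-V/def2-TZVP//B3LYP-D3(BJ)/def2-SVP in the gas phase.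

Now the shifts in the barrier against the geometry's own level, in the same order. As for dispersion, at B3LYP-D3(BJ)/def2-SVP, in electronic energy, the D3(BJ) dispersion term moves the barrier, counted from the minimum at the reactant end of the path, by 0.6 kcal/mol, which counts as about the same. Turning to another level, set against B3LYP-D3(BJ)/def2-SVP, M06-2X/def2-TZVP//B3LYP-D3(BJ)/def2-SVP raises the barrier, counted from the minimum at the reactant end of the path, by 1.4 kcal/mol, both in electronic energy in the gas phase. Finally, set against B3LYP-D3(BJ)/def2-SVP, ωB97M-V/def2-TZVP//B3LYP-D3(BJ)/def2-SVP raises the barrier, counted from the minimum at the reactant end of the path, by 3.8 kcal/mol, both in electronic energy in the gas phase.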